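The open chain `C/[CH:6]=[C:9](N)/[N:5]=[N:1]/N` carries a methyl group on C6, an amino group on C9 and a second amino group on N1. C6 is doubly bonded to C9, C9 is singly bonded to N5, and N5 is doubly bonded to N1, so the four labelled atoms make up one chain of alternating double and single bonds. In the product `C[CH:6]1[N:1](N)[N:5]=[C:9]1N` the same four atoms make up a ring of four. The ends of the chain are joined: C6-N1 forms. C9-C6 drops to a single bond, C9-N5 rises to a double bond, and N5-N1 drops to a single bond. The methyl group stays on C6 and the two amino groups stay on C9 and N1.

From these structures the forecaster reasoned that the step is a ring closure of a four-atom chain with four electrons, the heteroatom relative of a diene closing to a cyclobutene. The forecaster held that such a closure would pass over a single saddle with nothing in between. It reasoned that the small ring with its neighbouring nitrogen lone pairs should be costly, and that the conjugation of the open chain would be given up on closure. The forecaster concluded that the reaction should be uphill and that the transition state should therefore come late. For the barrier, the forecaster thought of the closure of the parent diene as a starting value; it reasoned that the polarised chain and the amino groups would bring the value down and that the unfavourable energy balance would push it up again.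

Two conventions are needed for what comes next. For the energies, energies are given in electronic energy at B3LYP-D3(BJ)/def2-SVP in the gas phase, unless something else is named, and a barrier is counted from the minimum at the reactant end of the path. For the bonds, the bond orders are of Wiberg's kind, in the IAO basis and the charges are IAO charges.

The thing to watch in the molecule is the distance between the two chain ends. In the calculation, 51% into the stretch of the path in which the bonds change, the electronic energy at B3LYP-D3(BJ)/def2-SVP in the gas phase stands at 32.1 kcal/mol above the minimum at the reactant end of the path; C6-N1 is 2.15 Å long (bond order 0.39). Where does the top of the path lie? The calculation says that the transition state lies at 67% of the stretch of the path in which the bonds change. The climb comes out as a barrier of 34.9 kcal/mol in electronic energy above the minimum at the reactant end of the path at B3LYP-D3(BJ)/def2-SVP in the gas phase, and single points on the same geometries give a barrier of 34.5 kcal/mol in electronic energy above the minimum at the reactant end of the path at ωB97M-V/def2-TZVP//B3LYP-D3(BJ)/def2-SVP in the gas phase. On the height: the blind forecast of 38.0 kcal/mol for the barrier in electronic energy above the minimum at the reactant end of the path at B3LYP-D3(BJ)/def2-SVP in the gas phase came out 3.1 kcal/mol too high. On the place of the saddle: the blind forecast that the transition state would be late does not hold: judged by how far the bond changes have come, the transition state is central.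

Beyond the saddle the question is how long the new ring bond is near the product end and what the energy is there. By the calculation, 97% into the stretch of the path in which the bonds change, the electronic energy at B3LYP-D3(BJ)/def2-SVP in the gas phase stands at 23.9 kcal/mol above the minimum at the reactant end of the path; C6-N1 is 1.61 Å long (bond order 0.90). On the course of the path as a whole: the blind forecast that the path would run in one stage holds: the path has a single stage.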